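In `N[C:7](N)=[NH:3]` the carbon C7 carries two amino groups and is joined by a double bond to the imine nitrogen N3, which bears one hydrogen. In `N[NH:6][NH2:9]` three nitrogen atoms form a chain: the central N6 carries H6, the end atom N9 carries H9 and one further hydrogen, and the other end is an amino group that sits on N6. The products are `N[CH:7](N)[NH2:3]` and `[H]/[N:9]=[N:6]/N`, so two hydrogen atoms pass from the chain to the carbon-nitrogen double bond. The whole step reads `N[C:7](N)=[NH:3].N[NH:6][NH2:9]>>N[CH:7](N)[NH2:3].[H]/[N:9]=[N:6]/N`.

The bond changes can be counted from the drawn structures. N6-H6 breaks and H6-C7 forms. N9-H9 breaks and H9-N3 forms. C7-N3 drops to a single bond, and N6-N9 rises to a double bond. In the product C7 holds three amino groups and one hydrogen; the chain keeps its amino group on N6 and one hydrogen on N9. At the saddle point the reacting atoms C7, N3, H9, N9, N6 and H6 form a ring of six atoms.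

The saddle point and the minima on both sides were optimised at one level, and every other level enters as a single point on those geometries. How high is the barrier at the level of the geometries, and what do the other levels give for it? For the energies a convention is needed: the level is B3LYP-D3(BJ)/def2-SVP in the gas phase and the energies are given in electronic energy, unless something else is named; a barrier is counted from the separated molecules. For the transfer of the two hydrogen atoms the calculation gives a barrier of 30.2 kcal/mol in electronic energy above the separated molecules at B3LYP-D3(BJ)/def2-SVP in the gas phase. With the dispersion term left out, the calculation gives a barrier of 35.8 kcal/mol in electronic energy above the separated molecules at B3LYP/def2-SVP//B3LYP-D3(BJ)/def2-SVP in the gas phase. The next level yields a barrier of 45.2 kcal/mol in electronic energy above the separated molecules at M06-2X/def2-TZVP//B3LYP-D3(BJ)/def2-SVP in the gas phase. The fourth level yields a barrier of 45.5 kcal/mol in electronic energy above the separated molecules at ωB97M-V/def2-TZVP//B3LYP-D3(BJ)/def2-SVP in the gas phase.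

How do the two sides of the equation stand in energy? The calculation gives a reaction energy in electronic energy between the separate, relaxed molecules of the two sides at B3LYP-D3(BJ)/def2-SVP in the gas phase that comes to -0.6 kcal/mol. The same comparison gives a reaction energy in electronic energy between the separate, relaxed molecules of the two sides at B3LYP/def2-SVP//B3LYP-D3(BJ)/def2-SVP in the gas phase that comes to -0.4 kcal/mol. Then comes a reaction energy in electronic energy between the separate, relaxed molecules of the two sides at M06-2X/def2-TZVP//B3LYP-D3(BJ)/def2-SVP in the gas phase that comes to 1.1 kcal/mol. The series closes with a reaction energy in electronic energy between the separate, relaxed molecules of the two sides at ωB97M-V/def2-TZVP//B3LYP-D3(BJ)/def2-SVP in the gas phase that comes to 0.3 kcal/mol.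

How large is each shift of the barrier against the level of the geometries? As for the dispersion term, at B3LYP-D3(BJ)/def2-SVP, in electronic energy, the D3(BJ) dispersion term lowers the barrier, counted from the separated molecules, by 5.6 kcal/mol. According to the calculation, set against B3LYP-D3(BJ)/def2-SVP, M06-2X/def2-TZVP//B3LYP-D3(BJ)/def2-SVP raises the barrier, counted from the separated molecules, by 15.0 kcal/mol, both in electronic energy in the gas phase. Likewise, set against B3LYP-D3(BJ)/def2-SVP, ωB97M-V/def2-TZVP//B3LYP-D3(BJ)/def2-SVP raises the barrier, counted from the separated molecules, by 15.3 kcal/mol, both in electronic energy in the gas phase.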